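In the drawing `[CH2:9]=[CH:8][CH:6]=[CH2:1].C1CC1[CH:7]=[O:5]>>C1CC1[C@@H:7]1[CH2:9][CH:8]=[CH:6][CH2:1][O:5]1`, a cyclopropyl group sits directly on the reacting carbon C7, and the diene ends C9 and C1 are methylene groups carrying hydrogen alone. As drawn, from left to right, this step is a hetero-Diels-Alder reaction of a diene with a heterodienophile. The diene is butadiene, `[CH2:9]=[CH:8][CH:6]=[CH2:1]`, with double bonds C9-C8 and C6-C1 joined through C8-C6. The heterodienophile is cyclopropanecarbaldehyde, `C1CC1[CH:7]=[O:5]`: its carbon C7 bears one hydrogen and the cyclopropyl group and is double-bonded to O5. Two bonds form: C9-C7 joins one diene end to the aldehyde carbon, and C1-O5 joins the other diene end to the oxygen. C7-O5 drops to a single bond, C9-C8 and C6-C1 each drop to a single bond, and C8-C6 rises to a double bond. The product `[CH:6]1=[CH:8][CH2:9][C@@H:7](C2CC2)[O:5][CH2:1]1` has a new six-membered ring holding one oxygen, in which C7 now bears O5, C9, the cyclopropyl group and one hydrogen, and C1 bears O5. The two barriers are taken from the separated molecules; one level serves throughout, B3LYP-D3(BJ)/def2-SVP, for geometries and harmonic frequencies too; free energies are for ideal gases at 1 atm each, 298.15 K; in this class two molecules meet at the saddle point. To the electronic barrier are added the changes in zero-point energy and thermal enthalpy and the entropy term, which is minus the temperature times the change in entropy. +14.6 kcal/mol: that is the correction of this step, whose barrier is 24.4 kcal/mol in electronic energy and 39.0 kcal/mol in free energy. The entropy term alone comes to +13.7 kcal/mol: at the saddle point two molecules move as one unit, and free motion has turned into vibration. Among 630 steps of this class the correction runs from +14.2 kcal/mol to +15.9 kcal/mol in four cases of five, with +15.1 kcal/mol as its median; the step told here lies inside that range. With only the electronic barrier of a further step in hand: add 15.1 kcal/mol, keep 0.9 kcal/mol as margin; at least four of five counted steps lay inside. The rule's answer for this step is 39.5 kcal/mol, the calculated barrier 39.0 kcal/mol; they part by 0.5 kcal/mol: inside the margin.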